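The groups on the reacting atoms can be read from `C/[N:7]=[N+:3](\C)[N-:8]C(=O)CC#N.C[C:5]#[CH:2]>>C[N:7]1[N:3](C)[N:8](C(=O)CC#N)[CH:2]=[C:5]1C`. The first molecule is a chain of three nitrogen atoms. N7 carries a methyl group and is drawn with a double bond to N3. N3 carries the second methyl group and the formal positive charge. N8 carries the formal negative charge and an acyl group, a carbonyl joined through a methylene carbon to a cyano group. In the partner, C5 carries a methyl group and C2 carries a hydrogen atom. The step drawn here, read from left to right, is a 1,3-dipolar cycloaddition of an azimine to an alkyne.

N7-C5 forms and N8-C2 forms, so the methyl-bearing ends of the two molecules are joined, and the acylated nitrogen is joined to the hydrogen-bearing carbon. N7-N3 drops to a single bond and C5-C2 drops to a double bond. The product is a neutral five-membered ring of N7, N3, N8, C2 and C5. At the saddle point the reacting atoms form a ring of five atoms.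

The saddle point and the minima on both sides were optimised at B3LYP-D3(BJ)/def2-SVP, and each other level is a single point on those geometries. How high is the barrier to this ring closure? How far does that number differ from level to level? What reaction energy does each level give?

As the convention for what comes next, the level is B3LYP-D3(BJ)/def2-SVP in the gas phase and the energies are given in electronic energy, unless something else is named; a barrier is counted from the separated molecules. One of the two other levels keeps the basis set of the optimisation and has another functional. Going from B3LYP-D3(BJ)/def2-SVP to ωB97X-D/def2-SVP//B3LYP-D3(BJ)/def2-SVP, in electronic energy in the gas phase, raises the barrier, counted from the separated molecules, by 3.1 kcal/mol. The remaining level has that second functional with another basis set. Going from B3LYP-D3(BJ)/def2-SVP to ωB97X-D/6-311+G(d,p)//B3LYP-D3(BJ)/def2-SVP, in electronic energy in the gas phase, raises the barrier, counted from the separated molecules, by 5.7 kcal/mol.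

Now the barriers themselves, in the same order, with the level of the optimisation at the head. The step has a barrier of 7.9 kcal/mol in electronic energy above the separated molecules at B3LYP-D3(BJ)/def2-SVP in the gas phase. Next comes a barrier of 11.0 kcal/mol in electronic energy above the separated molecules at ωB97X-D/def2-SVP//B3LYP-D3(BJ)/def2-SVP in the gas phase. The series ends with a barrier of 13.6 kcal/mol in electronic energy above the separated molecules at ωB97X-D/6-311+G(d,p)//B3LYP-D3(BJ)/def2-SVP in the gas phase.

There remains the energy of the whole step, from the two separate molecules to the ring. The calculation starts this series with a reaction energy of -62.0 kcal/mol in electronic energy between the separate, relaxed molecules of the two sides at B3LYP-D3(BJ)/def2-SVP in the gas phase. The second entry is a reaction energy of -68.7 kcal/mol in electronic energy between the separate, relaxed molecules of the two sides at ωB97X-D/def2-SVP//B3LYP-D3(BJ)/def2-SVP in the gas phase. The third entry is a reaction energy of -61.8 kcal/mol in electronic energy between the separate, relaxed molecules of the two sides at ωB97X-D/6-311+G(d,p)//B3LYP-D3(BJ)/def2-SVP in the gas phase.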